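As drawn, the groups at the reacting atoms can be read straight off the two structures: `c1ccc(/[CH:9]=[CH:8]\[CH2:5][N:1]=[N+:7]=[N-:4])cc1>>c1ccc([C@H:9]([N:4]=[N+:7]=[N-:1])[CH:8]=[CH2:5])cc1`. On the left, C9 carries a phenyl ring and one hydrogen and is double-bonded to C8. C8 carries one hydrogen, and its other neighbours are the carbons C9 and C5. C5 is a methylene group with two hydrogens, and it holds the azide group through N1. The azide is a chain of three nitrogens, N1, N7 and N4, with the plus charge on N7 and the minus charge on the free end, N4. Apart from the phenyl ring, the three-carbon chain bears no substituent beyond its hydrogens and the azide group.

As drawn, from left to right, this step is a [3,3]-sigmatropic shift of an allylic azide (Winstein rearrangement).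

Now follow the atoms from left to right. N4, the free end of the azide, is the nitrogen that ends up on carbon: the new bond N4-C9 forms at the carbon that bears the phenyl ring. At the other end of the chain, N1-C5 breaks, so the azide group lets go of the methylene carbon. That makes one bond formed and one bond broken. Along the carbons the double bond changes place: C8-C9 drops to a single bond, and C5-C8 rises to a double bond. The nitrogens swap roles as well. N1, attached to carbon on the left, is the free end on the right and carries the minus charge there. N7 stays in the middle with its plus charge.

On the right, C9 bears four different groups: a hydrogen, the phenyl ring, the azide group through N4, and the vinyl group made up of C8 and C5. C5 is now a methylene end with two hydrogens and no nitrogen on it. On the left the phenyl ring is attached directly to the double bond; on the right C9 stands between the ring and the double bond. The product is again an azide and an isomer of the starting material, so no atom is lost or picked up.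

Counted from the minimum at the reactant end of the path, the energies are electronic, at B3LYP-D3(BJ)/def2-SVP in the gas phase; how far a bond has come is measured by the share made of its change in Wiberg bond order from end to end of the path. This step's barrier is 25.6 kcal/mol and its reaction energy +3.1 kcal/mol. The saddle point has N4-C9 at 2.17 Å (bond order 0.32) and N1-C5 at 2.18 Å (bond order 0.32). The 55 steps of its class, computed alike, have a median of 52% for how far the two forming and breaking bonds have come at the saddle point, and eight of ten lie between 50% and 54%; here it is 51% on the mean: this step lies at the lower edge of that span, within a point of its end. These steps split at their median reaction energy, +3.5 kcal/mol: the less uphill half has its saddle points at a median of 50%, the other half at 54%: in this class the bonds have come less far at the saddle points of the less uphill steps; this step is of the less uphill half. Three classes, computed alike and ordered by their median reaction energies, each with that median and, behind it, the median of how far the bonds have come at its saddle points: 132 steps of the kind a 1,3-dipolar cycloaddition of a nitrile oxide to an alkyne: -76.2 kcal/mol, 18%; 617 steps of the kind a hetero-Diels-Alder reaction of a diene with a heterodienophile: -15.4 kcal/mol, 43%; this step's own class, 55 steps: +3.5 kcal/mol, 52%. In 0 of every 100 steps of this step's class the bond that stands in N4-C9's place is further along at the saddle point than the one in N1-C5's, in 93 the other way round; in 7 the two are level or no call can be made; in this step N1-C5 is the further along. Within 2 points of the median of this step's class: there lie eight of ten or more of its steps, and so much a next step of the class has to allow for; less far the less uphill that next step is.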